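Which bonds have to be made and broken in `COC[N+:1]([BH-:3](C)C)=[CH2:8]>>COC[N:1]([B:3](C)C)[CH3:8]`? H3-C8 forms, B3-H3 breaks, and C8-N1 drops to a single bond.

The step drawn here, read from left to right, is a hydride shift from boron to carbon in the Lewis adduct of a borane and an imine. The step starts from the Lewis adduct of the borane and the imine, and the B-N bond stays; the saddle point and the path are computed here for that adduct alone, in the gas phase.

What sits at the reacting atoms of the reactant? B3 bears two methyl groups besides H3 and carries the formal negative charge. N1 carries the formal positive charge and bears a methoxymethyl group besides B3, with the ether oxygen two bonds from N1. C8 is a methylene end with two hydrogens of its own. Neither molecule holds a ring.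

What is new in the product? C8 is now a methyl group on N1, with the former H3 as its third hydrogen. B3 bears three bonds, and both formal charges are gone.

Both barriers are electronic energies in the gas phase, counted from the reactant at its lowest located minimum, on geometries from B3LYP-D3(BJ)/def2-SVP.

From B3LYP/def2-SVP to B3LYP-D3(BJ)/def2-SVP this step's barrier goes from 28.2 kcal/mol to 28.7 kcal/mol: by +0.5 kcal/mol. Computed alike, 108 steps of its class show a median move of 0.0 kcal/mol; between -0.5 kcal/mol and +0.6 kcal/mol fall eight of ten moves: this step lies inside that span. The class's median move is small, 0.0 kcal/mol, so it is the allowance that counts; for a next step of this class computed alike, add the class's median to its barrier at B3LYP/def2-SVP and allow 0.6 kcal/mol either way for the barrier at B3LYP-D3(BJ)/def2-SVP: it held in eight of ten or more of these steps. Left as it stands, this step's 28.2 kcal/mol at B3LYP/def2-SVP lies 0.5 kcal/mol from its barrier at B3LYP-D3(BJ)/def2-SVP; the sum with the median is 28.2 kcal/mol, 0.5 kcal/mol the distance left: within the allowance. This step is one of the 108 steps counted.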